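`C[S@:5](=O)[O:1][CH2:8][C:2](Cc1ccccc1)=[CH2:4]`

The sulfur atom S5 of the reactant carries a methyl group and a doubly bonded oxygen, and a single bond joins it to O1. O1 is tied to the methylene carbon C8, and C8 sits on the alkene carbon C2. C2 also bears a benzyl group, and the other alkene end, C4, is an unsubstituted methylene. With these labels the reaction reads `C[S@:5](=O)[O:1][CH2:8][C:2](Cc1ccccc1)=[CH2:4]>>C[S@@:5](=O)([CH2:4][C:2](Cc1ccccc1)=[CH2:8])=[O:1]`. The step drawn here, read from left to right, is a [2,3] rearrangement of an allyl sulfinate to an allyl sulfone. In the same step C4-S5 forms and C8-O1 breaks. As drawn, C2-C8 rises to a double bond, C4-C2 drops to a single bond and O1-S5 gains double-bond character. At the transition state the reacting atoms form a ring of five atoms.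

The forecaster inferred that the substituents should have small effects on the barrier. The benzyl group on C2 was thought to change the reacting ends little. The methyl group on sulfur was thought to be too small to hinder the cyclic arrangement. The forecaster also reasoned that the sulfone should be more stable than the sulfinate ester. It argued that trading a carbon-oxygen single bond and a sulfur-oxygen single bond for a sulfur-carbon bond and a second sulfur-oxygen double bond should release energy.

Unless something else is named, an energy here is an electronic energy at ωB97M-V/def2-TZVP on geometries from B3LYP-D3(BJ)/def2-SVP in the gas phase, and a barrier is counted from the reactant at its lowest located minimum. For this saddle point the calculation gives a 37.5 kcal/mol barrier in electronic energy above the reactant at its lowest located minimum at ωB97M-V/def2-TZVP//B3LYP-D3(BJ)/def2-SVP in the gas phase. The blind forecast of 28.0 kcal/mol for the barrier in electronic energy above the reactant at its lowest located minimum at ωB97M-V/def2-TZVP//B3LYP-D3(BJ)/def2-SVP in the gas phase was 9.5 kcal/mol too low.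

The same saddle point carries a different number in each kind of energy. With the vibrational ground state included, the climb comes out as a 36.3 kcal/mol barrier in electronic energy with zero-point energy above the reactant at its lowest located minimum at ωB97M-V/def2-TZVP//B3LYP-D3(BJ)/def2-SVP in the gas phase. The next kind brings a 36.0 kcal/mol barrier in enthalpy above the reactant at its lowest located minimum at ωB97M-V/def2-TZVP//B3LYP-D3(BJ)/def2-SVP in the gas phase. Going from electronic energy to enthalpy at B3LYP-D3(BJ)/def2-SVP in the gas phase lowers the barrier, counted from the reactant at its lowest located minimum, by 1.5 kcal/mol. The harmonic treatment of the vibrations then leads to a 37.0 kcal/mol barrier in free energy (harmonic, 1 atm) above the reactant at its lowest located minimum at ωB97M-V/def2-TZVP//B3LYP-D3(BJ)/def2-SVP in the gas phase. A change of standard state brings a 37.0 kcal/mol barrier in free energy (harmonic, 1 M) above the reactant at its lowest located minimum at ωB97M-V/def2-TZVP//B3LYP-D3(BJ)/def2-SVP in the gas phase.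

The treatment of low modes after Grimme places the entropy of each vibration between that of a harmonic oscillator and that of a free rotor, closer to the rotor the softer the vibration, while zero-point energy and enthalpy stay harmonic. This treatment yields a 36.7 kcal/mol barrier in free energy (low modes after Grimme, 1 atm) above the reactant at its lowest located minimum at ωB97M-V/def2-TZVP//B3LYP-D3(BJ)/def2-SVP in the gas phase. Going from electronic energy to free energy (low modes after Grimme, 1 atm) at B3LYP-D3(BJ)/def2-SVP in the gas phase moves the barrier, counted from the reactant at its lowest located minimum, by 0.8 kcal/mol, which counts as about the same. The other standard state gives a 36.7 kcal/mol barrier in free energy (low modes after Grimme, 1 M) above the reactant at its lowest located minimum at ωB97M-V/def2-TZVP//B3LYP-D3(BJ)/def2-SVP in the gas phase.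

The starting point of the count can be chosen too. The minimum that the path itself reaches at its reactant end is a starting point of its own. From there the calculation has a 37.5 kcal/mol barrier in electronic energy above the minimum at the reactant end of the path at ωB97M-V/def2-TZVP//B3LYP-D3(BJ)/def2-SVP in the gas phase.

The step leads to the sulfone `C=C(Cc1ccccc1)CS(C)(=O)=O`. The step has a reaction energy of -11.9 kcal/mol in electronic energy between the separate, relaxed molecules of the two sides at ωB97M-V/def2-TZVP//B3LYP-D3(BJ)/def2-SVP in the gas phase. The blind forecast of -22.0 kcal/mol for the reaction energy in electronic energy between the separate, relaxed molecules of the two sides at ωB97M-V/def2-TZVP//B3LYP-D3(BJ)/def2-SVP in the gas phase was 10.1 kcal/mol too low. The path has a reaction energy of -10.9 kcal/mol in electronic energy between the minima at the two ends of the path at ωB97M-V/def2-TZVP//B3LYP-D3(BJ)/def2-SVP in the gas phase. The path also shows a reaction energy of 3.7 kcal/mol in electronic energy between the minima at the two ends of the path at B3LYP-D3(BJ)/def2-SVP in the gas phase.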